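The groups around the reacting atoms can be read off `CC(C)([N+](=O)[O-])[C:4]#[CH:5].C[S:6][OH:2]>>CC(C)([N+](=O)[O-])[C:4](=[CH2:5])[S@@:6](C)=[O:2]`. In the alkyne, C4 is the internal carbon, bonded to a saturated carbon that bears two methyl groups and a nitro group, and C5 is the terminal carbon, carrying one hydrogen. In the sulfenic acid, S6 bears a methyl group and a single bond to O2, and O2 carries H2. As drawn, from left to right, this step is a syn addition of a sulfenic acid to an alkyne over five centres, giving the vinyl sulfoxide. Three drawn bonds take part in the exchange of partners. O2-H2 breaks, and C5-H2 forms at the terminal carbon. C4-S6 forms at the internal carbon, which places the sulfur on the carbon next to the nitro-bearing centre. C5-C4, drawn as a triple bond in the alkyne, is drawn as a double bond in the product. The new bonds leave C5 as a methylene end with two hydrogens, while C4 now bears the sulfinyl group. S6 is drawn there as a stereocentre, with its methyl group, C4 and a double bond to O2.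

Barriers from the separated molecules, in electronic energy, in the gas phase, on geometries optimised at B3LYP-D3(BJ)/def2-SVP. From B3LYP-D3(BJ)/def2-SVP to ωB97M-V/def2-TZVP this step's barrier goes from 2.2 kcal/mol to 8.8 kcal/mol: by +6.6 kcal/mol. The median move among 338 steps of its class computed alike is +6.1 kcal/mol; eight of ten of those steps lie between +5.4 kcal/mol and +6.8 kcal/mol: this step lies inside that span. For a next step computed alike, put the ωB97M-V/def2-TZVP barrier at the B3LYP-D3(BJ)/def2-SVP barrier plus the class's median, allowance 0.7 kcal/mol: eight of ten or more of the counted steps lay inside. Left as it stands, this step's 2.2 kcal/mol at B3LYP-D3(BJ)/def2-SVP lies 6.6 kcal/mol from its barrier at ωB97M-V/def2-TZVP; the sum comes to 8.3 kcal/mol with the median, 0.5 kcal/mol away: within the allowance. This step is one of the 338 steps counted.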